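How high is the barrier of this step, and which of its numbers should I quote?

Let us start with what the drawing shows, and the number will come once we have reasoned our way to it: `CC(=O)C[S:9]C.COC(=O)[CH2:5][Br:7]>>COC(=O)[CH2:5][S@@+:9](C)CC(C)=O.[Br-:7]`. S9 carries a methyl group and a methylene group, and that methylene leads on to a ketone carbonyl. C5 is a methylene group standing between an ester carbonyl and Br7. S9-C5 forms and C5-Br7 breaks in the same step. Both molecules on the left are neutral as drawn, while the right side has a positive charge on S9 and a free bromide anion.

The step drawn here, read from left to right, is a bimolecular alkylation of a sulfide by an alkyl halide to a sulfonium salt.

What might one guess from these structures alone? One would expect sulfur to be a soft nucleophile that suits the carbon it attacks. The forecaster reasoned that the ketone on one arm would make S9 a somewhat weaker nucleophile. It thought the ester on C5 should strongly help the attack there. Bromide was expected to leave readily, and the continuum should stabilise its charge. The forecaster concluded that two neutral partners should face a moderately low barrier, clearly below that of an unactivated alkyl bromide. For the overall energy, the forecaster reasoned that the continuum would stabilise the separated ions enough to make the step mildly downhill. It thought the ester and the ketone should each slightly destabilise the positive sulfur. A slightly exergonic step in electronic energy was therefore expected.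

Now to the calculation, where one saddle point will carry several numbers, all of them correct: what follows is electronic energy at ωB97M-V/def2-TZVP on geometries from B3LYP-D3(BJ)/ma-def2-SVP (with p functions on hydrogen) in a conductor-like polarizable continuum model of acetonitrile wherever nothing else is named, with each barrier counted from the separated molecules; the geometries were optimised in that medium too. Whenever you quote a barrier, keep its kind of energy and its zero beside it.

We begin with the bare electronic energy, and the calculation finds a 17.5 kcal/mol barrier in electronic energy above the separated molecules at ωB97M-V/def2-TZVP//B3LYP-D3(BJ)/ma-def2-SVP (with p functions on hydrogen) in a conductor-like polarizable continuum model of acetonitrile. The blind forecast of 17.0 kcal/mol for the barrier in electronic energy above the separated molecules at ωB97M-V/def2-TZVP//B3LYP-D3(BJ)/ma-def2-SVP (with p functions on hydrogen) in a conductor-like polarizable continuum model of acetonitrile was 0.5 kcal/mol too low, which counts as a hit.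

Let us take the kinds of energy one at a time. With zero-point energy, the saddle point stands at an 18.0 kcal/mol barrier in electronic energy with zero-point energy above the separated molecules at ωB97M-V/def2-TZVP//B3LYP-D3(BJ)/ma-def2-SVP (with p functions on hydrogen) in a conductor-like polarizable continuum model of acetonitrile.

What is the enthalpy of activation? It is the heat content of the saddle point minus that of the starting molecules, with thermal motion counted in at constant pressure. On that scale we meet an 18.2 kcal/mol barrier in enthalpy above the separated molecules at ωB97M-V/def2-TZVP//B3LYP-D3(BJ)/ma-def2-SVP (with p functions on hydrogen) in a conductor-like polarizable continuum model of acetonitrile.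

The next kind on our way is free energy, and here the saddle point carries a 29.5 kcal/mol barrier in free energy (harmonic, 1 atm) above the separated molecules at ωB97M-V/def2-TZVP//B3LYP-D3(BJ)/ma-def2-SVP (with p functions on hydrogen) in a conductor-like polarizable continuum model of acetonitrile. The treatment of the low modes comes next, and it brings a 30.9 kcal/mol barrier in free energy (low modes after Grimme, 1 atm) above the separated molecules at ωB97M-V/def2-TZVP//B3LYP-D3(BJ)/ma-def2-SVP (with p functions on hydrogen) in a conductor-like polarizable continuum model of acetonitrile. A change of standard state brings a 27.7 kcal/mol barrier in free energy (harmonic, 1 M) above the separated molecules at ωB97M-V/def2-TZVP//B3LYP-D3(BJ)/ma-def2-SVP (with p functions on hydrogen) in a conductor-like polarizable continuum model of acetonitrile. Both changes at once bring a 29.0 kcal/mol barrier in free energy (low modes after Grimme, 1 M) above the separated molecules at ωB97M-V/def2-TZVP//B3LYP-D3(BJ)/ma-def2-SVP (with p functions on hydrogen) in a conductor-like polarizable continuum model of acetonitrile.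

So far each count has started from the separated molecules. From where else can we count? The two partners also form a complex, and that complex is a starting point of its own. Counted from there, the calculation has a 21.2 kcal/mol barrier in electronic energy above the complex of the two partners at ωB97M-V/def2-TZVP//B3LYP-D3(BJ)/ma-def2-SVP (with p functions on hydrogen) in a conductor-like polarizable continuum model of acetonitrile. Counted from the complex of the two partners the barrier in electronic energy at B3LYP-D3(BJ)/ma-def2-SVP (with p functions on hydrogen) in a conductor-like polarizable continuum model of acetonitrile is 5.2 kcal/mol higher than counted from the separated molecules. The depth of the complex is no sharp number here: in a double-zeta basis close partners borrow each other's basis functions, and that lowers both the complex and the transition state by a few kcal/mol against the separated molecules. The free-energy count from that complex stands at a 22.1 kcal/mol barrier in free energy (harmonic, 1 atm) above the complex of the two partners at ωB97M-V/def2-TZVP//B3LYP-D3(BJ)/ma-def2-SVP (with p functions on hydrogen) in a conductor-like polarizable continuum model of acetonitrile.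

Where does the step lead?

The path has a -0.9 kcal/mol reaction energy in electronic energy between the minima at the two ends of the path at ωB97M-V/def2-TZVP//B3LYP-D3(BJ)/ma-def2-SVP (with p functions on hydrogen) in a conductor-like polarizable continuum model of acetonitrile.

The path also has a -0.5 kcal/mol reaction energy in electronic energy between the minima at the two ends of the path at B3LYP-D3(BJ)/ma-def2-SVP (with p functions on hydrogen) in a conductor-like polarizable continuum model of acetonitrile.

The step has a -3.2 kcal/mol reaction energy in electronic energy between the separate, relaxed molecules of the two sides at ωB97M-V/def2-TZVP//B3LYP-D3(BJ)/ma-def2-SVP (with p functions on hydrogen) in a conductor-like polarizable continuum model of acetonitrile.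

The blind forecast of -4.0 kcal/mol for the reaction energy in electronic energy between the separate, relaxed molecules of the two sides at ωB97M-V/def2-TZVP//B3LYP-D3(BJ)/ma-def2-SVP (with p functions on hydrogen) in a conductor-like polarizable continuum model of acetonitrile was 0.8 kcal/mol too low, which counts as a hit.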